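`C1C[N+:8]([O-:3])=[CH:6]C1.C[C:2](C)=[S:5]`

Which bonds have to be made and which broken, among N8, O3, C6, C2 and S5, in `C1C[N+:8]([O-:3])=[CH:6]C1.C[C:2](C)=[S:5]>>C[C:2]1(C)[O:3][N:8]2CCC[C@@H:6]2[S:5]1`?

The step drawn here, read from left to right, is a 1,3-dipolar cycloaddition of a nitrone to a thiocarbonyl group.

C6-S5 and O3-C2 are the two new bonds. C6-N8 drops to a single bond, and S5-C2 drops to a single bond. No atom leaves its partner, so what goes is the second bond of each of these two double bonds.

What is the molecule that brings the nitrone group? It is a ring of five atoms: N8, C6 and three methylene groups. N8 bears the formal positive charge and carries O3, which bears the formal negative charge. C6 carries one hydrogen.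

And the other molecule on the left? It is a thiocarbonyl compound in which C2 carries two methyl groups and is double-bonded to S5.

What stands on the right? It is one neutral bicyclic molecule. A new ring of five atoms runs through C2, O3, N8, C6 and S5, and it shares C6-N8 with the ring of the nitrone. C2 now carries O3, S5 and both methyl groups. C6 carries S5, N8, its hydrogen and a ring methylene group, and is drawn as a stereocentre of one defined configuration. The formal charges on N8 and O3 are gone.

Electronic energies in the gas phase are used throughout; a reaction energy is the difference between the separate, relaxed molecules of the two sides; one set of geometries, optimised at B3LYP-D3(BJ)/def2-SVP, serves both levels.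

From B3LYP-D3(BJ)/def2-SVP to ωB97M-V/def2-TZVP this step's reaction energy goes from -25.1 kcal/mol to -30.2 kcal/mol: a shift of -5.1 kcal/mol.

In this class, with 48 steps counted, the same change of level shifts the reaction energy by -4.7 kcal/mol in the median, by -6.5 kcal/mol to -3.1 kcal/mol in eight of ten; this step, one of those counted, lies inside that span.

As to a further step of the class, the class's rule gives that step's reaction energy at ωB97M-V/def2-TZVP as the one at B3LYP-D3(BJ)/def2-SVP less 4.7 kcal/mol, usually to within 1.8 kcal/mol, that span's farthest reach from its median; it is the shift's spread that the margin measures: how near either level comes to the true value is another matter.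

For this step the rule yields -25.1 kcal/mol less 4.7 kcal/mol, that is -29.8 kcal/mol; the calculation at ωB97M-V/def2-TZVP has -30.2 kcal/mol; the difference, 0.4 kcal/mol, is inside the margin; taken over unchanged, the value at B3LYP-D3(BJ)/def2-SVP would lie 5.1 kcal/mol from the one at ωB97M-V/def2-TZVP.

How often such an estimate holds was counted on some computed cases of the class; for further cases it may hold less often.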